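Looking at `C[C:1](C)=[N+:6]=[N-:2].c1coc([C:8]#[CH:5])c1>>C[C:1]1(C)[N:6]=[N:2][C:8](c2ccco2)=[CH:5]1` on our board, the forecaster thought of a carbon-nitrogen-nitrogen dipole adding across a triple bond. As drawn, from left to right, this step is a 1,3-dipolar cycloaddition of a diazo compound to an alkyne. Partner A is `C[C:1](C)=[N+:6]=[N-:2]`, which bears C1, N2 and N6, and partner B is `[CH:5]#[C:8]c1ccco1`, which bears C5 and C8. Let us read the drawing slowly before we go further. Partner A carries two methyl groups on C1, and N2 is its terminal nitrogen. On partner B, C8 bears the furan ring and C5 is the terminal alkyne carbon, with its hydrogen. Two bonds form, C1-C5 and N2-C8, and they close a ring of five atoms. In the drawing, C1-N6 drops to a single bond, and C5-C8 drops from a triple to a double bond.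

Now we follow the forecaster along the structures. The forecaster reasoned that the two methyl groups should raise the filled frontier orbital of the dipole and concentrate its largest coefficient on C1. It reasoned that C1 should therefore seek out C5, the terminal carbon, as its natural partner. The forecaster judged N2 to be a much weaker nucleophile than C1, so bonding at N2-C8 should trail and that bond should stay long. For the height of the climb, the forecaster argued that the dimethyl substitution should make partner A more reactive, and it thought the furan ring should do little to slow the approach. The forecaster reasoned that a strongly exothermic step making two sigma bonds from pi bonds should pass an early transition state, with both forming bonds still long.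

So let us go to the computed structures, and we begin with geometry. The path has a single stage, and its saddle point has a C1-C5 distance of 2.22 Å at the transition state. The forecast of 2.25 Å for C1-C5 turned out 0.03 Å too long, which counts as a hit. At the nitrogen end, the same structure has an N2-C8 distance of 2.47 Å. The forecast of 2.60 Å for N2-C8 turned out 0.13 Å too long, which counts as a hit. For scale, we write beside these the closed ring, with a C1-C5 distance of 1.50 Å at the product end of the path and an N2-C8 distance of 1.45 Å.

We need one convention before we go on: bond orders are Wiberg bond orders in the IAO basis and charges are IAO charges, at B3LYP-D3(BJ)/def2-SVP. The saddle point carries C1-C5 with a bond order of 0.29 at the transition state and N2-C8 with a bond order of 0.19. Inside the two partners, the same structure has C1-N6 with a bond order of 1.28, C5-C8 with a bond order of 2.49 and N6-N2 with a bond order of 2.31. Now we can ask how far the new bonds have come. C1-C5 has made 29% of its change in bond order, and N2-C8 has made 18% of its change in bond order. On average the two forming bonds stand at 23% of their change in bond order. The blind forecast that the transition state would be early holds: the transition state is early.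

What about charge between the two molecules? In the calculation, partner A has given up 0.16 e of charge at the transition state, and partner B has taken up 0.16 e of charge at the transition state.

Energies come next on our board: unless the sentence names something else, read every energy as enthalpy at ωB97M-V/def2-TZVP on geometries from B3LYP-D3(BJ)/def2-SVP in the gas phase and every barrier as measured from the complex of the two partners. Over the whole step, the calculation has a -53.4 kcal/mol reaction energy in enthalpy between the minima at the two ends of the path at ωB97M-V/def2-TZVP//B3LYP-D3(BJ)/def2-SVP in the gas phase. What does it cost to bring each partner into its saddle-point shape? The electronic distortion energy of partner A at B3LYP-D3(BJ)/def2-SVP in the gas phase, 12.2 kcal/mol, is larger than that of partner B, 9.0 kcal/mol.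

Finally we take the height of the saddle point in enthalpy, one method after another. Keeping the structures of the saddle point and of the minima on both sides as B3LYP-D3(BJ)/def2-SVP gave them, the barrier in enthalpy above the complex of the two partners in the gas phase is 13.1 kcal/mol at B3LYP-D3(BJ)/def2-SVP, 12.5 kcal/mol at B3LYP/6-31G(d), 12.2 kcal/mol at B3LYP-D3(BJ)/6-31G(d), 15.3 kcal/mol at M06-2X/def2-TZVP and 14.3 kcal/mol at ωB97M-V/def2-TZVP. The blind forecast of 11.0 kcal/mol for the barrier in enthalpy above the complex of the two partners at ωB97M-V/def2-TZVP//B3LYP-D3(BJ)/def2-SVP in the gas phase turned out 3.3 kcal/mol too low.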